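Which groups sit on the reacting atoms? The reactant `CC(C)O[CH2:6][C:7](=O)[CH:1]=[N+:5]=[N-:4]` is a short open chain. An isopropyl group stands on an ether oxygen, and that oxygen stands on the methylene carbon C6. C6 is bonded to the carbonyl carbon C7, and C7 to C1, which carries one hydrogen and the diazo group. Within that group C1 is double-bonded to N5 and N5 to the terminal N4; as drawn, N5 bears a formal plus charge and N4 a formal minus charge.

What does the step make of this chain? The reaction as drawn is `CC(C)O[CH2:6][C:7](=O)[CH:1]=[N+:5]=[N-:4]>>CC(C)O[CH2:6][CH:1]=[C:7]=O.[N:5]#[N:4]`. As drawn, from left to right, this step is a Wolff rearrangement.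

Which bonds break? Two do: C6-C7 breaks, and C1-N5 breaks. The second of these parts N5 and N4 from the carbon chain as one molecule of dinitrogen, `[N:5]#[N:4]`, and N5-N4 rises to a triple bond.

Which bonds are new or changed on the carbon side? C6-C1 forms, the one new bond of the step. C6 keeps its two hydrogens and the ether oxygen, so the whole isopropyl ether end now stands on C1. C7-C1 rises to a double bond.

What is new in the product? `CC(C)O[CH2:6][CH:1]=[C:7]=O` is a ketene. C7 bears two double bonds, one to C1 and one to its oxygen, and C1 bears its hydrogen, C6 and C7. In the reactant C7 stands between C6 and C1; in the product C1 stands between C6 and C7.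

Geometries from B3LYP-D3(BJ)/def2-SVP; on them electronic energies in the gas phase, barriers from the reactant at its lowest located minimum. -7.5 kcal/mol: by so much this step's barrier moves from B3LYP-D3(BJ)/def2-SVP, 46.1 kcal/mol, to ωB97M-V/def2-TZVP, 38.6 kcal/mol. Among the 101 steps of its class computed alike the median move is -10.2 kcal/mol; between -11.1 kcal/mol and -8.2 kcal/mol lie eight of ten: this step lies over the upper end of that span. A next step of this class computed alike: its barrier at B3LYP-D3(BJ)/def2-SVP plus the class's median, give or take 2.0 kcal/mol, is what to expect at ωB97M-V/def2-TZVP: it held in eight of ten or more of these steps. This step's own sum, 35.9 kcal/mol, misses its barrier at ωB97M-V/def2-TZVP by 2.7 kcal/mol: more than the allowance; without the median added the miss is 7.5 kcal/mol; this step is itself among the 101 steps counted.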